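The forecaster saw the two drawn structures, the list of bonds that change, the level of theory and the medium; it saw no energy, no distance and no bond order. The step to be judged is `N[C:1](=O)/[C:8]([O-])=[N:6]\[NH+:9]=[O:7]>>N[C:1](=O)[O:7][NH:9][N:6]=[C:8]=O`. In the reactant `N[C:1](=O)/[C:8]([O-])=[N:6]\[NH+:9]=[O:7]` the carbamoyl carbon C1 is joined to C8, which carries a negatively charged oxygen and is doubly bonded to N6. N6 is joined to N9, a positively charged nitrogen that bears a hydrogen and the oxygen O7. In the product `N[C:1](=O)[O:7][NH:9][N:6]=[C:8]=O` the carbamoyl group sits on O7, and C8 has become the carbon of a cumulated nitrogen-carbon-oxygen unit that ends the chain. As drawn, the C1-O7 bond forms and the C1-C8 bond breaks. The five atoms C1, C8, N6, N9 and O7 are linked in a chain whose two ends must meet, so the carbamoyl group travels from one end of the chain to the other within one molecule.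

The forecaster reasoned that the pattern of formal charges pushes the step along. The negatively charged oxygen on C8 was expected to press toward a carbonyl group and so to expel C1 from C8. O7 was thought to be placed where it could catch the departing carbon, and the forecaster assumed that the positive charge on N9 would be quenched in the process. Since the product is neutral, the forecaster judged that the step should release much energy. From that it inferred that the transition state would look like the reactant. The carbon-carbon bond to be broken was expected to be stretched only somewhat beyond a normal single bond, and the new carbon-oxygen contact should still be long. With the push from the charged oxygen and the closeness of the two chain ends, the forecaster expected a barrier of the kind that goes with acyl migrations helped by the cancelling of charges.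

The geometry comes before the energies. At the saddle point the reacting atoms form a ring of five atoms, and the vibrational analysis finds a single imaginary frequency of 613i cm-1. The bond that is to close starts as a contact across this ring, and the optimised saddle point has a C1-O7 distance of 2.00 Å at the transition state, to be set against a C1-O7 distance of 1.38 Å at the product end of the path. On this contact, the blind forecast of 2.05 Å for C1-O7 at the transition state came out 0.05 Å too long, which counts as a hit. The bond on the other side of C1 begins with a C1-C8 distance of 1.56 Å at the reactant end of the path, and the same saddle point shows a C1-C8 distance of 2.15 Å at the transition state. The forecast of 1.85 Å for C1-C8 came out 0.30 Å too short.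

The motion along the imaginary mode can be divided between these two bonds: of the stretching of the two forming and breaking bonds in the imaginary mode, C1-C8 makes up 63%.

Distances alone do not tell how much bonding is left or made. For that question, the charges are IAO charges and the bond orders are of Wiberg's kind, in the IAO basis, at B3LYP-D3(BJ)/def2-SVP. The ring at the saddle point carries a bond order of 0.34 for C1-O7 at the transition state and a bond order of 0.30 for C1-C8. Around the remaining three sides of the ring the analysis gives a bond order of 1.21 for N9-O7, a bond order of 1.24 for N9-N6 and a bond order of 1.48 for N6-C8. Expressed as progress, C1-O7 has made 34% of its change in bond order, while C1-C8 has made 65% of its change in bond order. In the computed bond orders, at the transition state, C1-C8 is further along than C1-O7, and the calculation assigns a synchronicity of 0.68 at the transition state. As for the course of the path, along the path the bonds change in one stage. Averaging the pair, on average the two forming and breaking bonds stand at 50% of their change in bond order at the transition state. Concerning the place of the saddle point on the path, the blind forecast that the transition state would be early does not hold: the saddle point is central.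

The energies remain, and they need a convention: what follows is electronic energy at M06-2X/def2-TZVP on geometries from B3LYP-D3(BJ)/def2-SVP in the gas phase wherever nothing else is named, with each barrier counted from the minimum at the reactant end of the path. Between its two end points the step has a reaction energy in electronic energy between the minima at the two ends of the path at M06-2X/def2-TZVP//B3LYP-D3(BJ)/def2-SVP in the gas phase that comes to -13.6 kcal/mol. The height of the saddle point was evaluated with three functionals on one set of structures. The functional used for the geometries yields a 41.0 kcal/mol barrier in electronic energy above the minimum at the reactant end of the path at B3LYP-D3(BJ)/def2-SVP in the gas phase. A second functional gives a 44.3 kcal/mol barrier in electronic energy above the minimum at the reactant end of the path at ωB97M-V/def2-TZVP//B3LYP-D3(BJ)/def2-SVP in the gas phase. The third evaluation arrives at a 44.6 kcal/mol barrier in electronic energy above the minimum at the reactant end of the path at M06-2X/def2-TZVP//B3LYP-D3(BJ)/def2-SVP in the gas phase. For this height, the blind forecast of 17.0 kcal/mol for the barrier in electronic energy above the minimum at the reactant end of the path at M06-2X/def2-TZVP//B3LYP-D3(BJ)/def2-SVP in the gas phase came out 27.6 kcal/mol too low.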